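Two reactions to keep side by side: the fluoro member `F[C:1]1=[CH:6][CH:9]=[CH:8][C@H:7]1[SiH3:5]>>F[C:1]1([SiH3:5])[CH:6]=[CH:9][CH:8]=[CH:7]1` and the trifluoromethyl member `FC(F)(F)[C:1]1=[CH:6][CH:9]=[CH:8][C@H:7]1[SiH3:5]>>FC(F)(F)[C:1]1([SiH3:5])[CH:6]=[CH:9][CH:8]=[CH:7]1`.

The pair shown is made of two reactions of a single class: from left to right as drawn, a [1,5]-sigmatropic shift of a silyl group around a cyclopentadiene ring each time.

The one change between the two structures is the group on C1: a fluorine atom in the fluoro member, a trifluoromethyl group in the trifluoromethyl member. On the left-hand side of both stands a cyclopentadiene ring of five carbons, C1, C6, C9, C8 and C7. C7 is the saturated ring carbon there, and it carries the silyl group and a hydrogen. On the right-hand side stands the isomer in which C1 is the saturated ring carbon, carrying the silyl group and the changed group, while C7 bears its hydrogen alone. New on the right-hand side is the Si5-C1 bond; gone is the Si5-C7 bond. Within the ring, C1-C6 drops to a single bond and C9-C8 drops to a single bond, while C7-C8 rises to a double bond and C6-C9 rises to a double bond. The changed group sits directly on C1, an atom whose bonds change, on both sides. On the left-hand side C1 is the ring neighbour of C7, the carbon holding the silyl group; on the right-hand side the changed group shares C1 with the silyl group.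

Lower means more negative or less positive, and a lower member is named only where the two differ by more than 1.0 kcal/mol; for both members the reaction energy is taken between the reactant and the product, each at its lowest located minimum, right-hand side less left-hand side; the same structures, those optimised in the gas phase, are used in both media; neither the kind of energy nor the level changes: each number is an electronic reaction energy at B3LYP-D3(BJ)/def2-SVP.

For the reaction energy in the gas phase the calculation returns 9.3 kcal/mol for the fluoro member and 2.5 kcal/mol for the trifluoromethyl member, so that the trifluoromethyl member lies 6.8 kcal/mol lower.

The fluoro member's reaction energy in a conductor-like polarizable continuum model of toluene amounts to 9.2 kcal/mol, the trifluoromethyl member's to 2.7 kcal/mol: a difference of 6.5 kcal/mol, and the trifluoromethyl member lies lower.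

The trifluoromethyl member's reaction energy less the fluoro member's equals the energy of an exchange on paper, in which the trifluoromethyl member's reaction runs forwards and the fluoro member's backwards.

The fluoro member's reaction energy shifts by -0.1 kcal/mol between the gas phase and the conductor-like model of toluene; the trifluoromethyl member's shifts by +0.2 kcal/mol; the difference was -6.8 kcal/mol and becomes -6.5 kcal/mol: a change of 0.3 kcal/mol.

In this class, where 127 pairs of 106 reactions are counted, signs aside, the median is 0.1 kcal/mol for a reaction energy's shift and 0.2 kcal/mol for a difference's change, and 0.3 kcal/mol bounds the change in eight pairs out of ten; a lower member can be named in the gas phase in 108 pairs: in the conductor-like model of toluene the same member is lower in 105, the other in none, and the call is too close in 3; this pair is part of that count.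

If the pair is a new one of this class, take the difference as it stands in the gas phase and use that value in the conductor-like model of toluene: eight pairs out of ten stay within 0.3 kcal/mol; the ranking is kept in 105 of 108 ranked pairs; in this class one reaction energy alone shifts no more than a difference changes: 0.1 kcal/mol against 0.2 kcal/mol in the median; whether the continuum model is right in itself, these counts do not say.

Held against that rule, this pair's difference changes by 0.3 kcal/mol, within the rule's 0.3 kcal/mol; the ranking is the same both times: the trifluoromethyl member lies lower in the gas phase and in the conductor-like model of toluene.

How often such an estimate holds was counted on some computed cases of the class; for further cases it may hold less often.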